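`[BH3-:7][NH3+:6].Fc1ccccc1[C:5](C1CC1)=[O:3]>>[BH2:7][NH2:6].Fc1ccccc1[C@H:5](C1CC1)[OH:3]`

`[BH3-:7][NH3+:6].C1COC([C:5](C2CC2)=[O:3])O1>>[BH2:7][NH2:6].C1COC([C@@H:5](C2CC2)[OH:3])O1`

The pair shown is made of two reactions of a single class: from left to right as drawn, a transfer of two hydrogens from an amine borane to a carbonyl group each time.

Both the 2-fluorophenyl member and the 1,3-dioxolan-2-yl member have the same amine borane on the left-hand side, and beside it a ketone whose carbonyl carbon C5 bears a cyclopropyl ring and a double bond to O3. The right-hand side of each holds two molecules: a boron-nitrogen molecule and a secondary alcohol. New on the right-hand side are H6-O3 and H7-C5; H6-N6 and B7-H7 are gone, and C5-O3 drops to a single bond. One group separates the two members. It stands on C5 on both sides of each reaction, directly on an atom whose bonds change and next to O3. In the 2-fluorophenyl member it is a six-membered benzene ring attached through one ring carbon, with the fluorine on the neighbouring ring carbon, three bonds from C5. In the 1,3-dioxolan-2-yl member it is a five-membered ring attached through the carbon that lies between its two ring oxygens, each of these oxygens two bonds from C5.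

Gas phase and electronic energy are common to the four reaction energies; two reaction energies within 1.0 kcal/mol of each other are too close to call; otherwise the more negative one is named as the lower; the structures of reactants and products were optimised once, at B3LYP-D3(BJ)/def2-SVP, and both levels use them; both reaction energies are defined alike: the difference between the separate, relaxed molecules of the two sides, with the left-hand side subtracted.

Taken at B3LYP-D3(BJ)/def2-SVP, the reaction energy is -15.0 kcal/mol in the 2-fluorophenyl member's case and -21.4 kcal/mol in the 1,3-dioxolan-2-yl member's; the 1,3-dioxolan-2-yl member's reaction energy is the lower of the two, by 6.4 kcal/mol.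

The reaction energies at B3LYP-D3(BJ)/def2-TZVP are -16.3 kcal/mol (the 2-fluorophenyl member) and -20.8 kcal/mol (the 1,3-dioxolan-2-yl member); the difference comes to 4.5 kcal/mol, and the lower value belongs to the 1,3-dioxolan-2-yl member.

The 1,3-dioxolan-2-yl member's reaction energy less the 2-fluorophenyl member's equals the energy of an exchange on paper, in which the 1,3-dioxolan-2-yl member's reaction runs forwards and the 2-fluorophenyl member's backwards.

As the level changes, the 2-fluorophenyl member's reaction energy shifts by -1.3 kcal/mol, the 1,3-dioxolan-2-yl member's by +0.6 kcal/mol; the difference between the two changes by 1.9 kcal/mol, from -6.4 kcal/mol to -4.5 kcal/mol.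

The count for this class covers 271 pairs built from 249 reactions: by size, reaction energies shift by 0.5 kcal/mol in the median and differences change by 0.4 kcal/mol; eight in ten differences change by no more than 1.0 kcal/mol; of 198 pairs with a lower member at B3LYP-D3(BJ)/def2-SVP, that member is still the lower at B3LYP-D3(BJ)/def2-TZVP in 187, the other one in none, and the call is too close in 11; this pair is part of that count.

In the case of one more pair from this class, no correction is applied: the difference at B3LYP-D3(BJ)/def2-SVP is taken over at B3LYP-D3(BJ)/def2-TZVP, and eight times out of ten that misses by 1.0 kcal/mol or less; of the 198 ranked pairs the ranking survives in 187; one reaction energy alone shifts by 0.5 kcal/mol in the median, more than the 0.4 kcal/mol of a difference but short of double; the 1.0 kcal/mol reflects how the differences scatter, not how accurate either level is.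

This pair: a change of 1.9 kcal/mol in the difference, outside the 1.0 kcal/mol that covers eight pairs in ten; the 1,3-dioxolan-2-yl member stays the lower member, at B3LYP-D3(BJ)/def2-SVP and at B3LYP-D3(BJ)/def2-TZVP.

How often such an estimate holds was counted on some computed cases of the class; for further cases it may hold less often.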